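`C/[N+:3]([CH2-:7])=[CH:1]/C.CO[CH:2]=[CH2:6]`

The ring to keep an eye on has five atoms: C1, N3 and C7 from one partner, C2 and C6 from the other. The reaction as drawn is `C/[N+:3]([CH2-:7])=[CH:1]/C.CO[CH:2]=[CH2:6]>>CO[C@@H:2]1[CH2:7][N:3](C)[C@H:1](C)[CH2:6]1`. As drawn, from left to right, this step is a 1,3-dipolar cycloaddition of an azomethine ylide to an alkene.

I read a step like this the way I read any scheme in a route, atom by atom. Take the left-hand partner, `[CH2-:7]/[N+:3](C)=[CH:1]\C`. N3 carries a methyl group and the formal positive charge, and it is double-bonded to C1, which has a methyl group of its own. C7 is a methylene end on N3 and carries the formal negative charge. C1 and C7 are the two outer atoms of the chain C1, N3, C7. The other partner, `[CH2:6]=[CH:2]OC`, is an alkene with a methoxy group on C2, and C6 is its bare methylene end.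

Now the product, `CO[C@H:2]1[CH2:6][C@@H:1](C)[N:3](C)[CH2:7]1`. Its ring is five-membered, with one nitrogen, which keeps its methyl group. Walk round it from the nitrogen: N3, C7, C2 with the methoxy group, C6, C1 with its methyl group, and back to N3. Each outer atom of the chain has found one end of the alkene: C1 meets C6, and C7 meets C2. Two bonds form, C1-C6 and C7-C2. C1-N3 drops to a single bond, and C6-C2 drops to a single bond. The methoxy group and both methyl groups are drawn alike on both sides. The drawing of the product fixes a configuration at C1 and at C2. The path in the calculation is the exo one, with methoxy as the reference group.

What I want from the calculation is the spacing of the reacting ends, the place of the transition state and its height. The setting, unless another is named: electronic energy, B3LYP-D3(BJ)/def2-SVP, the gas phase, with a barrier measured from the complex of the two partners. Charges are IAO charges and bond orders are Wiberg bond orders in the IAO basis.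

How far apart are C1 and C6, and C7 and C2, at the foot of the stretch in which the bonds change? 3% of the way along the stretch of the path in which the bonds change, the electronic energy at B3LYP-D3(BJ)/def2-SVP in the gas phase lies 1.9 kcal/mol above the complex of the two partners; C1-C6 measures 2.78 Å (bond order 0.07), C7-C2 measures 2.88 Å (0.08).

Where does the transition state lie on that stretch? 36% of the stretch of the path in which the bonds change lies before the transition state. Does that count as early or late for the two new bonds? Early or late is judged here by the bond orders: on average the two forming bonds have come 27% of their way at the transition state (early under 40%, late over 60%), which makes it early; the place on the way, in per cent of the stretch, is a second measure. How high is the climb? The calculation arrives at a barrier of 5.6 kcal/mol in electronic energy above the complex of the two partners at B3LYP-D3(BJ)/def2-SVP in the gas phase. A second level gives a barrier of 7.3 kcal/mol in electronic energy above the complex of the two partners at ωB97M-V/def2-TZVP//B3LYP-D3(BJ)/def2-SVP in the gas phase. The path runs in one stage.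

Now look again at C1-C6 and C7-C2, the two bonds that close the ring. 76% of the way along the stretch of the path in which the bonds change, the electronic energy at B3LYP-D3(BJ)/def2-SVP in the gas phase lies 20.1 kcal/mol below the complex of the two partners; C1-C6 measures 1.83 Å (bond order 0.84), C7-C2 measures 2.06 Å (0.74). The path goes on beyond the point at 76% of that stretch: the energy there is still 34.7 kcal/mol above the minimum at the product end of the path. The step as a whole comes to a -54.8 kcal/mol reaction energy in electronic energy between the minima at the two ends of the path at B3LYP-D3(BJ)/def2-SVP in the gas phase.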